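In `C[NH:6][C:3](=O)[N:8]=[C:2]=N>>[H]/N=[C:2](\[N:8]=[C:3]=O)[NH:6]C` the bond to make is N6-C2 and the bond to break is N6-C3. In this step a carbon-nitrogen bond forms, a carbon-nitrogen bond breaks, a carbon-nitrogen single bond becomes a double bond and a carbon-nitrogen double bond becomes a single bond; the steps of its class, steps that start from one molecule, taken from a public data set and computed anew, all share this pattern of bonds between the same elements. Of a structure only the changing bonds, and which of them have an atom in common, decide on membership; 10 non-hydrogen atoms is the largest member's size.

What is the reactant? It is a single open-chain molecule built around the carbonyl carbon C3, which bears the oxygen, N6 and N8. N6 carries a methyl group and one hydrogen. N8 links C3 to C2, the central carbon of a carbodiimide unit, with double bonds from C2 to N8 and to a terminal nitrogen that carries one hydrogen.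

Where does the migrating nitrogen land relative to the atom it leaves? C2 and C3 are both bonded to N8, and neither is bonded to the other, so N6 passes between two carbons that share one neighbour. At the saddle point N6, C3, N8 and C2 form a ring of four atoms.

What becomes of the bonds on either side of N8? N8-C2 drops to a single bond and C3-N8 rises to a double bond.

What is new in the product? An isocyanate group now ends the chain, with C3 doubly bonded to N8 and the oxygen, and C2 bears N6 beside N8 and the terminal nitrogen.

Geometries from B3LYP-D3(BJ)/def2-SVP; on them electronic energies in the gas phase, barriers from the minimum at the reactant end of the path.

From B3LYP/def2-SVP to B3LYP-D3(BJ)/def2-SVP this step's barrier goes from 35.3 kcal/mol to 34.3 kcal/mol: by -1.0 kcal/mol. Its class, 116 steps computed alike, has a median of -0.7 kcal/mol for that change, with eight of ten from -2.3 kcal/mol to 0.0 kcal/mol: this step lies inside that span. The class's median move, -0.7 kcal/mol, is smaller than the allowance: on a next step of this class computed alike it is the allowance that counts: 1.6 kcal/mol around the barrier at B3LYP/def2-SVP with the median added, as in eight of ten or more of these steps. Two distances for this step: 1.0 kcal/mol between its barriers at B3LYP/def2-SVP and at B3LYP-D3(BJ)/def2-SVP as they stand, 0.3 kcal/mol once the median is added (34.6 kcal/mol): the latter is within the allowance. This step is itself among the 116 steps counted.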